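`C/[N+:1]([CH2-:2])=[CH:5]/[C:4](C)=O.C[C:8]#[C:3]CO>>C[N:1]1[CH2:2][C:8](C)=[C:3](CO)[C@H:5]1[C:4](C)=O`

`C/[N+:1]([CH2-:2])=[CH:5]/[C:4](C)=O.CC[C:3]#[C:8]C>>CC[C:3]1=[C:8](C)[CH2:2][N:1](C)[C@H:5]1[C:4](C)=O`

Each of the two reactions drawn here, read from left to right, is a 1,3-dipolar cycloaddition of an azomethine ylide to an alkyne.

What stays the same in the hydroxymethyl member and the ethyl member is the azomethine ylide. Its nitrogen N1 carries a methyl group and a formal positive charge and is doubly bonded to C5. C2 is a methylene end with a formal negative charge, and C5 bears one hydrogen and an acetyl group, whose carbonyl carbon is C4. Each alkyne has its triple bond between C3 and C8, and C8 carries a methyl group in both members. In both reactions the new bonds are C5-C3 and C2-C8, and no bond breaks as drawn. C3-C8 is a triple bond in the alkyne and a double bond in the product, and N1-C5 goes from a double bond to a single bond. The one group that is changed stands on C3: a hydroxymethyl group in the hydroxymethyl member, an ethyl group in the ethyl member. C3 is itself a reacting atom, the alkyne carbon that gains the bond to C5. Each product holds a five-membered ring with one nitrogen atom and one carbon-carbon double bond. The ring keeps the methyl group on nitrogen and the acetyl group on its saturated carbon next to nitrogen, and the two alkene carbons bear the methyl group and the changed group.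

Two barriers that lie 1.0 kcal/mol or less apart count as too close to call; the zero of both barriers is the separated molecules; both kinds of energy are computed on one set of geometries, optimised at B3LYP-D3(BJ)/def2-SVP, with the harmonic frequencies from there; the level B3LYP-D3(BJ)/def2-SVP and the gas phase apply to every barrier here; the free energies are for 298.15 K, each molecule taken as an ideal gas at 1 atm; two freely moving molecules have become one body at the saddle point, which trades translation and rotation for vibration, and the free energy counts this trade where the electronic energy does not.

The hydroxymethyl member's barrier stands at 3.5 kcal/mol and the ethyl member's at 5.7 kcal/mol in electronic energy: the hydroxymethyl member has the lower barrier, by 2.2 kcal/mol.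

The hydroxymethyl member comes to a barrier of 18.7 kcal/mol in free energy, the ethyl member to one of 21.1 kcal/mol: the two lie 2.4 kcal/mol apart, and the hydroxymethyl member has the lower barrier.

The barriers move by +15.2 kcal/mol for the hydroxymethyl member and by +15.4 kcal/mol for the ethyl member between electronic energy and free energy: the gap (the ethyl member's barrier less the hydroxymethyl member's) goes from +2.2 kcal/mol to +2.4 kcal/mol and so moves by 0.2 kcal/mol.

Among 32 counted pairs that 41 reactions of the class form, 13.5 kcal/mol is the median size of a barrier's move and 0.5 kcal/mol that of a gap's; eight of ten gaps move by 1.2 kcal/mol or less; 16 of the pairs have a gap that is called in electronic energy: in free energy the order is kept in 14 of these, turned round in none and too close to call in 2; this pair is one of those counted.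

Turning to a further pair of the class, the gap in free energy is estimated as the gap in electronic energy, plus or minus 1.2 kcal/mol in eight cases of ten; against a gap's 0.5 kcal/mol, a barrier's own median move is 13.5 kcal/mol: twice as much or more; these numbers leave aside how near the harmonic treatment comes to the truth.

Worked on this pair: a move of 0.2 kcal/mol, within the allowance of 1.2 kcal/mol; the hydroxymethyl member has the lower barrier in electronic energy and in free energy alike: the order holds.

How often such an estimate holds was counted on some computed cases of the class; for further cases it may hold less often.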